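Student: Which bonds have to be made and broken in `C/[N:1]=[N+:7](\C)[N-:3]c1ccc(F)cc1.Br[C:5]#[CH:8]>>C[N:1]1[N:7](C)[N:3](c2ccc(F)cc2)[CH:8]=[C:5]1Br`?

Tutor: Two bonds form, N1-C5 and N3-C8, and none breaks. As drawn, from left to right, this step is a 1,3-dipolar cycloaddition of an azimine to an alkyne. Let us take the azimine `C/[N:1]=[N+:7](\C)[N-:3]c1ccc(F)cc1` atom by atom. Its three nitrogens stand in a chain, with N7 in the middle and N1 and N3 at the ends. N1 bears a methyl group and is joined to N7 by a double bond. N7 bears the second methyl group and a formal positive charge. N3 bears a formal negative charge and a fluorophenyl group, whose fluorine stands para to N3. Now the alkyne `[CH:8]#[C:5]Br`. It has a triple bond between C5 and C8, and C5 bears the bromine while C8 bears the hydrogen. The drawing puts the bromine-bearing carbon beside the nitrogen end with the methyl group, and the hydrogen-bearing carbon beside the nitrogen end with the fluorophenyl group. In the product `C[N:1]1[C:5](Br)=[CH:8][N:3](c2ccc(F)cc2)[N:7]1C`, N1-N7 drops to a single bond. C5-C8, a triple bond in the alkyne, is a double bond there. That product is a ring of five atoms, N1, N7, N3, C8 and C5, and it is drawn with no formal charge on any atom.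

As its zero a barrier has the separated molecules; the structures are the gas-phase ones throughout, and a solvent model is laid on them in single-point calculations; barriers are told in electronic energy, at B3LYP-D3(BJ)/def2-SVP. From a conductor-like polarizable continuum model of acetonitrile to the SMD (solvation model based on density) continuum model of acetonitrile this step's barrier goes from 13.9 kcal/mol to 12.6 kcal/mol; the shift with the change of model is -1.3 kcal/mol. Looking at all 418 counted steps of this class, the median shift of the barrier is -1.0 kcal/mol; eight of ten lie between -1.5 kcal/mol and -0.5 kcal/mol; this step belongs to those counted and lies within that span. Where a further step of this class comes in, its barrier in the conductor-like model of acetonitrile less 1.0 kcal/mol stands for the one in the SMD model of acetonitrile; the margin that goes with the estimate is 0.5 kcal/mol, the farthest that the span runs from its median; the margin tells how well the one model's barrier can stand in for the other's, nothing on either model's accuracy. This step's barrier by the rule is 13.9 kcal/mol less 1.0 kcal/mol, which is 12.9 kcal/mol; the calculation in the SMD model of acetonitrile gives 12.6 kcal/mol, and that leaves 0.3 kcal/mol, inside the margin; without the 1.0 kcal/mol of the rule the gap is 1.3 kcal/mol.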